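Two bonds are at stake in `CCOc1cc2c(c[c:7]1[Cl:1])nc(SCCn1ccnc1)n2C.c1cn[n-:2]c1>>CCOc1cc2c(c[c:7]1-[n:2]1cccn1)nc(SCCn1ccnc1)n2C.[Cl-:1]`: C7-N2 forms and C7-Cl1 breaks. In kind, the step is an attack of an anionic nucleophile on an aromatic carbon that bears a halogen. C7 belongs to the six-membered ring of the fused ring system, next to the carbon that bears the ethoxy group, and it carries Cl1 on the left of the arrow and N2 on the right. The pyrazolide brings a negative charge, drawn on N2, and the chloride carries a negative charge on the product side. Both sides of the arrow have the same total charge. The side chain on sulfur, with its own five-membered ring, holds no bond that changes.

A sceptic wants two things settled before accepting any height for the saddle point between these two sides. What kind of energy is being quoted? And what is it counted from?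

In what follows, gas-phase electronic energy is meant, and barriers count from the separated molecules, unless said otherwise. Geometries and energies were computed with OrbMol v2, a neural network potential.

Take the plain height of the saddle point: the calculation gives a barrier of 10.2 kcal/mol in electronic energy above the separated molecules. Is that the number to quote? It leaves out the vibrations, and what they contribute has to be known. Free energy brings them in, and the soft ones need a treatment of their own. The treatment of low modes after Grimme gives each vibration an entropy between that of a harmonic oscillator and that of a free rotor, closer to the rotor the softer the vibration, and keeps zero-point energy and enthalpy harmonic. On that footing the step has a barrier of 23.3 kcal/mol in free energy (298 K, 1 atm, low modes after Grimme) above the separated molecules. Set beside the plain height, free energy in place of electronic energy raises the barrier, counted from the separated molecules, by 13.1 kcal/mol. Most of that rise is the price of joining two freely moving molecules into one. Only one starting conformer was followed.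

Now the zero itself: what changes if the two partners are counted as a pair in contact? That count gives a barrier of 42.2 kcal/mol in electronic energy above the complex of the two partners. Counted from the complex of the two partners the barrier in electronic energy is 32.0 kcal/mol higher than counted from the separated molecules. Free energy on the same footing comes to a barrier of 41.5 kcal/mol in free energy above the complex of the two partners.

All of these numbers describe one and the same saddle point. What, then, lies on the product side? The step has a reaction energy of -26.1 kcal/mol in electronic energy between the minima at the two ends of the path, where the products lie together as one complex (a count from the complex of the reactants, not from the separated molecules). The potential was trained to reproduce ωB97M-V/def2-TZVPD results. The energy of the saddle point was lowered by three tenths of a kcal/mol, a correction fitted to DFT on steps of this kind.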